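The reactant `c1c[c:2]([C:1]#[N:9])[cH:4]o1` is a furan ring with a cyano group on C2. The ring neighbour of C2 is C4, which sits beside the ring oxygen and carries the hydrogen H4. The cyano carbon C1 is bonded to C2, and the nitrogen N9 ends the chain.

What must change to reach `C1=C[C:2](=[C:1]=[NH:9])[C-:4]=[O+]1`? H4 leaves the ring carbon and arrives at the nitrogen: C4-H4 breaks and N9-H4 forms. In the drawn product C1-C2 rises to a double bond, and C1 is doubly bonded to C2 on one side and to N9 on the other. C4 is left with a formal negative charge, and the ring oxygen beside it has a formal positive charge.

Which atoms take part at the saddle point? Going round from H4 through C4, C2, C1 and N9 and back to H4, the reacting atoms form a ring of five atoms there.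

How high is the climb for this hydrogen shift, and where does the product lie? A convention comes before any energy: barriers are counted from the minimum at the reactant end of the path; unless something else is named they are given in electronic energy, in the gas phase, at B3LYP-D3(BJ)/def2-SVP. For the geometry's own level the calculation gives a barrier of 101.1 kcal/mol in electronic energy above the minimum at the reactant end of the path at B3LYP-D3(BJ)/def2-SVP in the gas phase. Across the step it gives a reaction energy of 68.3 kcal/mol in electronic energy between the minima at the two ends of the path at B3LYP-D3(BJ)/def2-SVP in the gas phase.

How much does the number move when other levels are applied as single points to the same set of optimised geometries, the saddle point and the minima on both sides? The same functional with the dispersion correction left off comes next. The calculation gives a barrier of 101.5 kcal/mol in electronic energy above the minimum at the reactant end of the path at B3LYP/def2-SVP//B3LYP-D3(BJ)/def2-SVP in the gas phase. As for the difference, going from B3LYP-D3(BJ)/def2-SVP to B3LYP/def2-SVP//B3LYP-D3(BJ)/def2-SVP, in electronic energy in the gas phase, moves the barrier, counted from the minimum at the reactant end of the path, by 0.4 kcal/mol, which counts as about the same. The energy of the step comes out as a reaction energy of 68.2 kcal/mol in electronic energy between the minima at the two ends of the path at B3LYP/def2-SVP//B3LYP-D3(BJ)/def2-SVP in the gas phase.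

What does a change of both functional and basis set give? The calculation finds a barrier of 105.0 kcal/mol in electronic energy above the minimum at the reactant end of the path at M06-2X/def2-TZVP//B3LYP-D3(BJ)/def2-SVP in the gas phase. Measured against the starting value, going from B3LYP-D3(BJ)/def2-SVP to M06-2X/def2-TZVP//B3LYP-D3(BJ)/def2-SVP, in electronic energy in the gas phase, raises the barrier, counted from the minimum at the reactant end of the path, by 3.9 kcal/mol. For the step as a whole it gives a reaction energy of 69.4 kcal/mol in electronic energy between the minima at the two ends of the path at M06-2X/def2-TZVP//B3LYP-D3(BJ)/def2-SVP in the gas phase.

And the remaining functional, in that same basis set? Here the calculation gives a barrier of 104.0 kcal/mol in electronic energy above the minimum at the reactant end of the path at ωB97M-V/def2-TZVP//B3LYP-D3(BJ)/def2-SVP in the gas phase, and for the step a reaction energy of 67.9 kcal/mol in electronic energy between the minima at the two ends of the path at ωB97M-V/def2-TZVP//B3LYP-D3(BJ)/def2-SVP in the gas phase. As for the difference, going from B3LYP-D3(BJ)/def2-SVP to ωB97M-V/def2-TZVP//B3LYP-D3(BJ)/def2-SVP, in electronic energy in the gas phase, raises the barrier, counted from the minimum at the reactant end of the path, by 2.9 kcal/mol.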